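`[NH2+]=[C-:3][NH2:6].C=[CH:7][CH2:4][CH:8]=[O:5]`

Three new bonds are needed, C4-C3, C8-C7 and O5-H6; two bonds must break, C4-C7 and N6-H6; C3-N6 rises to a double bond; and C8-O5 drops to a single bond, as does the bond from C3 to the other nitrogen. Written out with its labels, the reaction is `[NH2+]=[C-:3][NH2:6].C=[CH:7][CH2:4][CH:8]=[O:5]>>[H]/[N:6]=[C:3](\N)[CH2:4][CH:8]([OH:5])[CH:7]=C`.

Each label has to be checked against the drawn structures. In `[NH2:6][C-:3]=[NH2+]` the carbon C3 bears a formal negative charge. It has a double bond to a nitrogen with a formal positive charge and a single bond to N6, and N6 holds H6. In `C=[CH:7][CH2:4][CH:8]=[O:5]` the methylene carbon C4 stands between the vinyl carbon C7 and the carbonyl carbon C8, and C8 carries O5. The vinyl group starts on C4 and ends on C8, while C4 ends on C3. H6 ends on O5, so a hydroxyl group stands on C8 in `[H]/N=C(\N)CC(O)C=C`. Both formal charges are gone from that structure.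

The drawing settles which atoms change partners, and that is all it settles. Where along the path does the transition state lie? How high is the climb to it? Do the bonds change together, or one after the other?

A number means nothing until its terms are fixed. Barriers are counted from the complex of the two partners; unless something else is named they are given in electronic energy, in the gas phase, at B3LYP-D3(BJ)/def2-SVP. For the bonds, the bond orders are of Wiberg's kind, in the IAO basis and the charges are IAO charges.

The atoms to watch are C4, which has to exchange C7 for C3, and H6, which has to pass from N6 to O5. In the calculation, at 26% of the stretch of the path in which the bonds change the electronic energy at B3LYP-D3(BJ)/def2-SVP in the gas phase is 51.4 kcal/mol above the complex of the two partners, with C4-C3 at 2.38 Å (bond order 0.18), C8-C7 at 1.97 Å (0.29), O5-H6 at 1.81 Å (0.08), C4-C7 at 1.89 Å (0.58), N6-H6 at 1.03 Å (0.81).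

Where, then, is the saddle point? The transition state lies at 38% of the stretch of the path in which the bonds change, and judged by how far the bond changes have come, the transition state is early.

How high is that point, and does the height rest on one method alone? The climb to it comes out as a barrier in electronic energy above the complex of the two partners at B3LYP-D3(BJ)/def2-SVP in the gas phase that comes to 55.6 kcal/mol, with a barrier in electronic energy above the complex of the two partners at ωB97M-V/def2-TZVP//B3LYP-D3(BJ)/def2-SVP in the gas phase that comes to 58.7 kcal/mol beside it.

Past the saddle point, the same five bonds deserve a second look, each of them read for its distance and its bond order. Next comes at 49% of the stretch of the path in which the bonds change the electronic energy at B3LYP-D3(BJ)/def2-SVP in the gas phase is 51.6 kcal/mol above the complex of the two partners, with C4-C3 at 2.15 Å (bond order 0.52), C8-C7 at 1.80 Å (0.61), O5-H6 at 1.72 Å (0.14), C4-C7 at 2.11 Å (0.23), N6-H6 at 1.06 Å (0.75). The point at 49% of that stretch is not the path's end: its energy stands 88.1 kcal/mol above the minimum at the product end of the path. The reaction carries a -36.5 kcal/mol reaction energy in electronic energy between the minima at the two ends of the path at B3LYP-D3(BJ)/def2-SVP in the gas phase.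

And what of the sequence, which a sceptic accepts only with positions on the path? Along the path the bonds change in one stage. At C4, along the path C4-C7 changes before C4-C3. The positions of those two bonds are these: C4-C7 is half changed at 31% of the stretch of the path in which the bonds change, and C4-C3 is half changed at 47% of that stretch. Then the hydrogen: along the path C8-C7 changes before O5-H6, and along the path O5-H6 and N6-H6 change together. For the move of H6, O5-H6 is half changed at 84% of the stretch of the path in which the bonds change, and N6-H6 is half changed at 85% of that stretch.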